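`CS(=O)(=O)[N:6]=[N+:5]=[N-:4].C/[CH:1]=[CH:3]\CC#N`

N6-C1 and N4-C3 are the bonds to be made in `CS(=O)(=O)[N:6]=[N+:5]=[N-:4].C/[CH:1]=[CH:3]\CC#N>>CS(=O)(=O)[N:6]1[N:5]=[N:4][C@H:3](CC#N)[C@@H:1]1C`. C1 carries the methyl group, C3 the cyanomethyl group and N6 the methanesulfonyl group. C1-C3 drops to a single bond, and N6-N5 drops to a single bond. As drawn, N4, N5, N6, C1 and C3 end up in one five-membered ring, and no bond is lost outright. As drawn, from left to right, this step is a 1,3-dipolar cycloaddition of an azide to an alkene.

A review that quotes one barrier for this step owes the reader an account of which barrier it means. How high is the saddle point? What does its height become as one kind of energy takes the place of another, and from which starting point is it counted? Where does the step lead once the ring has closed?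

Energies are given in electronic energy at ωB97M-V/def2-TZVP//B3LYP-D3(BJ)/def2-SVP in the gas phase and a barrier is counted from the separated molecules, unless something else is named. On that footing the calculation gives a 17.2 kcal/mol barrier at ωB97M-V/def2-TZVP//B3LYP-D3(BJ)/def2-SVP in the gas phase, in electronic energy, above the separated molecules. Zero-point energy is the vibrational energy that a molecule retains even in its lowest vibrational state. With this term included, the climb comes out as an 18.5 kcal/mol barrier at ωB97M-V/def2-TZVP//B3LYP-D3(BJ)/def2-SVP in the gas phase, in electronic energy with zero-point energy, above the separated molecules. Enthalpy is the next kind of energy, and the saddle point stands at a 17.8 kcal/mol barrier at ωB97M-V/def2-TZVP//B3LYP-D3(BJ)/def2-SVP in the gas phase, in enthalpy, above the separated molecules. Turning to free energy, the calculation arrives at a 32.8 kcal/mol barrier at ωB97M-V/def2-TZVP//B3LYP-D3(BJ)/def2-SVP in the gas phase, in free energy (harmonic, 1 atm), above the separated molecules. The low modes can be handled apart, and that treatment yields a 32.8 kcal/mol barrier at ωB97M-V/def2-TZVP//B3LYP-D3(BJ)/def2-SVP in the gas phase, in free energy (low modes after Grimme, 1 atm), above the separated molecules. The standard state is the remaining choice, with a 30.9 kcal/mol barrier at ωB97M-V/def2-TZVP//B3LYP-D3(BJ)/def2-SVP in the gas phase, in free energy (harmonic, 1 M), above the separated molecules for the harmonic treatment and a 30.9 kcal/mol barrier at ωB97M-V/def2-TZVP//B3LYP-D3(BJ)/def2-SVP in the gas phase, in free energy (low modes after Grimme, 1 M), above the separated molecules for the treatment of the low modes.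

All of these figures start from the separated molecules. From where else can the climb be counted? The two partners also form a complex, and this minimum at the reactant end of the path is a starting point of its own. Above it the saddle point stands at a 24.5 kcal/mol barrier at ωB97M-V/def2-TZVP//B3LYP-D3(BJ)/def2-SVP in the gas phase, in electronic energy, above the complex of the two partners. In free energy the same zero gives a 27.7 kcal/mol barrier at ωB97M-V/def2-TZVP//B3LYP-D3(BJ)/def2-SVP in the gas phase, in free energy (harmonic, 1 atm), above the complex of the two partners. Counted from the complex of the two partners the barrier in electronic energy at B3LYP-D3(BJ)/def2-SVP in the gas phase is 10.0 kcal/mol higher than counted from the separated molecules. Keep basis-set superposition in mind: with a double-zeta basis, partners that sit close use each other's basis functions, so the complex and the saddle point both come out a few kcal/mol too low relative to the separated molecules.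

Where, then, does the step lead? The step has a -19.0 kcal/mol reaction energy at B3LYP-D3(BJ)/def2-SVP in the gas phase, in electronic energy, between the minima at the two ends of the path. The step also has a -23.1 kcal/mol reaction energy at ωB97M-V/def2-TZVP//B3LYP-D3(BJ)/def2-SVP in the gas phase, in electronic energy, between the minima at the two ends of the path.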